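Which bonds change in this step, `[H]/N=N\[CH:6]=[CH:8]\[CH:4](O)[CH:7]=O>>[H]/N=N\[CH:6]([CH:7]=O)/[CH:8]=[CH:4]\O`, and what sits on the atoms that take part?

Let us read the reactant along its chain. A diazenyl group, a nitrogen-nitrogen double bond with one hydrogen on its terminal nitrogen, sits on C6. C6 also carries one hydrogen and is double-bonded to C8, which carries one hydrogen of its own. C8 is joined by a single bond to C4, a saturated carbon with four neighbours: C8, a hydroxyl group, one hydrogen and the carbon C7. C7 carries a hydrogen and a doubly bonded oxygen, so it is the carbon of a formyl group, and the reactant is an aldehyde. The molecule is an open chain, and the product is an open chain as well. The four carbons C4, C6, C7 and C8 are the reacting atoms of this step.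

The steps of its class are taken from two public data sets and computed anew: those in which the same pattern of bonds between the same elements forms, breaks and changes in order.

Now the changes themselves. The formyl carbon C7 changes its partner in the chain. The C4-C7 bond breaks and the new bond C7-C6 forms. The formyl group keeps its hydrogen and its oxygen. In the same step, C6-C8 drops to a single bond and C4-C8 rises to a double bond. At the saddle point, C4, C7, C6 and C8 form a ring of four atoms. In the product, C6 is the saturated carbon, bearing the diazenyl group, the formyl group, one hydrogen and C8, and C4 is a double-bond carbon bearing the hydroxyl group and one hydrogen. The product is an enol that is also an aldehyde.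

Geometries from B3LYP-D3(BJ)/def2-SVP; on them electronic energies in the gas phase, barriers from the minimum at the reactant end of the path. This step's barrier is 55.6 kcal/mol at M06-2X/def2-TZVP and 58.3 kcal/mol at ωB97M-V/def2-TZVP: it moves by +2.7 kcal/mol. Its class, 808 steps computed alike, has a median of +0.4 kcal/mol for that change, with eight of ten from -1.1 kcal/mol to +2.2 kcal/mol: this step lies over the upper end of that span. Between M06-2X/def2-TZVP and ωB97M-V/def2-TZVP the class's median move is small, +0.4 kcal/mol: on a next step of this class computed alike it is the allowance that counts: 1.8 kcal/mol around the barrier at M06-2X/def2-TZVP with the median added, as in eight of ten or more of these steps. On this step itself 55.6 kcal/mol with the median added gives 56.0 kcal/mol, 2.3 kcal/mol from the 58.3 kcal/mol at ωB97M-V/def2-TZVP: outside that allowance; with nothing added the two barriers lie 2.7 kcal/mol apart; this step is itself among the 808 steps counted.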